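The forecaster thought of a four-membered ring closing from two double bonds the moment it saw the structures. I follow that thought before I let any number in.

I read the drawing for myself. The reaction is `C[C:3](C)=[CH:2]O.N=[C:5]=[O:7]>>[H]/N=[C:5]1/[O:7][C:3](C)(C)[C@@H:2]1O`. Partner A is `C[C:3](C)=[CH:2]O`, which bears C2 and C3, and partner B is `N=[C:5]=[O:7]`, which bears C5 and O7. C2 carries the hydroxyl group. C3 carries two methyl groups. C5 sits between nitrogen and O7. C2-C5 forms. C3-O7 forms. No bond breaks. The product is `[H]/N=C1/OC(C)(C)[C@@H]1O`, a ring of four atoms with the nitrogen left outside it.

Now the forecaster's reasoning on the height of the climb. The forecaster reasoned that two closed-shell pi systems must be pushed together and that this costs energy. It reasoned that making a ring this small adds a cost of its own. The forecaster thought the linear heterocumulene would have to bend. It expected the hydroxyl group to feed electron density into the alkene, and it expected the two methyl groups to steady a positive charge on C3. The forecaster judged that these helpers would take something off the cost but would leave the rest standing. Its number for the barrier should be read as the balance of those thoughts.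

Next, its reasoning on the geometry. The forecaster pictured C5 as the electrophilic site and thought of O7 as a weak nucleophile. It expected the carbon-carbon contact to be the tighter one at the saddle point. It expected the carbon-oxygen contact to be the longer one, since it thought cationic character would sit on C3.

Last, its reasoning on where the saddle point lies. The forecaster assumed a small ring would make the reaction no great release of energy. It pictured one contact tight and the other open, and it concluded that the transition state would be central.

That is all the forecast. Now I go through the calculation, one question at a time. I commit to geometry before energy.

What does the saddle point look like? The reacting atoms form a ring of four atoms there. For the carbon-carbon contact, the optimised structure has C2-C5 at 1.70 Å at the transition state. On that length, the forecast of 2.02 Å for C2-C5 came out 0.32 Å too long. At the end of the path the same pair stands as C2-C5 at 1.53 Å at the product end of the path.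

Then the carbon-oxygen contact. Here I find C3-O7 at 2.26 Å at the transition state. The forecast of 2.32 Å for C3-O7 came out 0.06 Å too long, which counts as a hit. The finished ring has C3-O7 at 1.48 Å at the product end of the path.

How far has each bond come? I need a convention for that: the bond orders are of Wiberg's kind, in the IAO basis and the charges are IAO charges, at B3LYP-D3(BJ)/def2-SVP. By that measure, C2-C5 stands at 71% of its change in bond order at the transition state, and C3-O7 stands at 17% of its change in bond order. The two old double bonds show a bond order of 1.14 for C3-C2 and a bond order of 1.48 for C5-O7. As an overall figure, the two forming bonds have made 44% of their change in bond order on average. Turning to the position of the saddle point along the path: the blind forecast that the transition state would be central holds: the transition state is central.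

Where does the charge go? Partner A has given up 0.41 e of charge at the transition state.

Now the energy. I fix the convention once: unless something else is named, an energy here is an electronic energy at ωB97M-V/def2-TZVP on geometries from B3LYP-D3(BJ)/def2-SVP in the gas phase, and a barrier is counted from the separated molecules.

What does it cost to deform each molecule? The electronic distortion energy of partner A at B3LYP-D3(BJ)/def2-SVP in the gas phase, 19.7 kcal/mol, is smaller than that of partner B, 34.8 kcal/mol. Against those costs stands an electronic interaction energy of -11.5 kcal/mol between the two distorted partners at the transition state at B3LYP-D3(BJ)/def2-SVP in the gas phase.

How high is the climb? On the geometry level itself I get a barrier of 42.9 kcal/mol in electronic energy above the separated molecules at B3LYP-D3(BJ)/def2-SVP in the gas phase. The refined single point yields a barrier of 46.2 kcal/mol in electronic energy above the separated molecules at ωB97M-V/def2-TZVP//B3LYP-D3(BJ)/def2-SVP in the gas phase. As for the height, the blind forecast of 30.0 kcal/mol for the barrier in electronic energy above the separated molecules at ωB97M-V/def2-TZVP//B3LYP-D3(BJ)/def2-SVP in the gas phase came out 16.2 kcal/mol too low.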